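What is the barrier of the step `CC(=O)O[C@H:9]1[C:3](=O)[C:5](C)=[C:8]1C>>CC(=O)O/[CH:9]=[C:8](\C)[C:5](C)=[C:3]=O`, and what does its number depend on?

The reactant is a four-membered carbon ring. C9 bears the oxygen of the ester group and one hydrogen, and it is bonded to the carbonyl carbon C3. C5 and C8 each bear a methyl group and share the ring double bond. C3-C9 breaks, C8-C9 rises to a double bond, C3-C5 rises to a double bond and C5-C8 drops to a single bond. As drawn, from left to right, this step is an electrocyclic ring opening of a cyclobutenone to a vinylketene.

The forecaster reasoned that opening the ring would release angle tension. It expected the ketene linkage to be a costly group to form. The forecaster thought these two effects would nearly cancel for the bare ring. It reasoned that the methyl groups on C5 and C8 would stabilise the conjugated open form. The ester oxygen on C9 should also gain conjugation with the new double bond. The forecaster concluded that the step would be slightly downhill. For the climb, the forecaster pictured the ester oxygen as a lone-pair donor rotating outward. It expected this to lower the barrier below that of the parent ring. The methyl groups should have little effect on the barrier.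

Barriers are counted from the reactant at its lowest located minimum; unless something else is named they are given in electronic energy, in the gas phase, at ωB97M-V/def2-TZVP//B3LYP-D3(BJ)/def2-SVP. The calculation gives a 29.3 kcal/mol barrier in electronic energy above the reactant at its lowest located minimum at ωB97M-V/def2-TZVP//B3LYP-D3(BJ)/def2-SVP in the gas phase. The blind forecast of 27.0 kcal/mol for the barrier in electronic energy above the reactant at its lowest located minimum at ωB97M-V/def2-TZVP//B3LYP-D3(BJ)/def2-SVP in the gas phase was 2.3 kcal/mol too low.

The path itself starts from a minimum of its own, and that start carries a 28.3 kcal/mol barrier in electronic energy above the minimum at the reactant end of the path at ωB97M-V/def2-TZVP//B3LYP-D3(BJ)/def2-SVP in the gas phase.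

Now the level of theory. With the saddle point and the minima on both sides kept as optimised at B3LYP-D3(BJ)/def2-SVP, the barrier in electronic energy above the reactant at its lowest located minimum in the gas phase comes to 25.1 kcal/mol at B3LYP-D3(BJ)/def2-SVP, 25.5 kcal/mol at B3LYP/6-31G(d), 25.8 kcal/mol at B3LYP-D3(BJ)/6-31G(d), 29.5 kcal/mol at ωB97X-D/def2-TZVP and 29.3 kcal/mol at ωB97M-V/def2-TZVP. Going from B3LYP-D3(BJ)/def2-SVP to B3LYP/6-31G(d)//B3LYP-D3(BJ)/def2-SVP, in electronic energy in the gas phase, moves the barrier, counted from the reactant at its lowest located minimum, by 0.3 kcal/mol, which counts as about the same. Next, going from B3LYP-D3(BJ)/def2-SVP to B3LYP-D3(BJ)/6-31G(d)//B3LYP-D3(BJ)/def2-SVP, in electronic energy in the gas phase, moves the barrier, counted from the reactant at its lowest located minimum, by 0.7 kcal/mol, which counts as about the same. Finally, going from B3LYP-D3(BJ)/def2-SVP to ωB97X-D/def2-TZVP//B3LYP-D3(BJ)/def2-SVP, in electronic energy in the gas phase, raises the barrier, counted from the reactant at its lowest located minimum, by 4.4 kcal/mol.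

One last variation remains. Going from the gas phase to a conductor-like polarizable continuum model of acetonitrile at B3LYP-D3(BJ)/def2-SVP, in electronic energy, raises the barrier, counted from the reactant at its lowest located minimum, by 1.2 kcal/mol. With the second model, going from the gas phase to the SMD (solvation model based on density) continuum model of acetonitrile at B3LYP-D3(BJ)/def2-SVP, in electronic energy, raises the barrier, counted from the reactant at its lowest located minimum, by 1.7 kcal/mol. Going from the gas phase to a conductor-like polarizable continuum model of toluene at B3LYP-D3(BJ)/def2-SVP, in electronic energy, moves the barrier, counted from the reactant at its lowest located minimum, by 0.7 kcal/mol, which counts as about the same. With its second model, going from the gas phase to the SMD (solvation model based on density) continuum model of toluene at B3LYP-D3(BJ)/def2-SVP, in electronic energy, raises the barrier, counted from the reactant at its lowest located minimum, by 1.3 kcal/mol.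

As for where the step leads, the blind forecast of -3.0 kcal/mol for the reaction energy in electronic energy between the separate, relaxed molecules of the two sides at ωB97M-V/def2-TZVP//B3LYP-D3(BJ)/def2-SVP in the gas phase was 8.1 kcal/mol too low. The step has a reaction energy in electronic energy between the separate, relaxed molecules of the two sides at ωB97M-V/def2-TZVP//B3LYP-D3(BJ)/def2-SVP in the gas phase that comes to 5.1 kcal/mol. It also has a reaction energy in electronic energy between the minima at the two ends of the path at ωB97M-V/def2-TZVP//B3LYP-D3(BJ)/def2-SVP in the gas phase that comes to 6.5 kcal/mol. The path carries a reaction energy in electronic energy between the minima at the two ends of the path at B3LYP-D3(BJ)/def2-SVP in the gas phase that comes to 3.7 kcal/mol.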